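In `C[C@H:2]([C:3]#N)[C@@H:6](O)[C:5](=O)O>>C/[CH:2]=[CH:6]\O.N#[C:3][C:5](=O)O`, the bonds to be broken are C2-C3 and C6-C5, and the bond to be made is C5-C3. The reactant `C[C@H:2]([C:3]#N)[C@@H:6](O)[C:5](=O)O` carries a methyl group and a cyano group on C2, and a hydroxyl group and a carboxylic acid group on C6. The cyano carbon C3 and the acid carbon C5 are joined in the product `N#[C:3][C:5](=O)O`. The other product is `C/[CH:2]=[CH:6]\O`, with its methyl group on C2 and its hydroxyl group on C6. Between these two atoms, C6-C2 rises to a double bond. The saddle point of this step was located at B3LYP-D3(BJ)/def2-SVP in the gas phase, and there the reacting atoms C2, C3, C5 and C6 form a ring of four atoms. The minima on both sides of it were optimised at that same level, and every other level named here is a single point on those structures. How high is this saddle point? What reaction energy belongs to the step? How far do these numbers differ from one level to another? Energies are given in electronic energy at B3LYP-D3(BJ)/def2-SVP in the gas phase, unless something else is named, and a barrier is counted from the minimum at the reactant end of the path. For the level that produced the structures, the calculation gives a barrier of 92.4 kcal/mol in electronic energy above the minimum at the reactant end of the path at B3LYP-D3(BJ)/def2-SVP in the gas phase. The step carries a reaction energy in electronic energy between the minima at the two ends of the path at B3LYP-D3(BJ)/def2-SVP in the gas phase that comes to 29.5 kcal/mol. A single point at the level that shares its basis set with the geometry's own yields a barrier of 93.0 kcal/mol in electronic energy above the minimum at the reactant end of the path at B3LYP/def2-SVP//B3LYP-D3(BJ)/def2-SVP in the gas phase. This single point also returns a reaction energy in electronic energy between the minima at the two ends of the path at B3LYP/def2-SVP//B3LYP-D3(BJ)/def2-SVP in the gas phase that comes to 28.5 kcal/mol. In electronic energy in the gas phase, the change from B3LYP-D3(BJ)/def2-SVP to B3LYP/def2-SVP//B3LYP-D3(BJ)/def2-SVP moves the barrier, counted from the minimum at the reactant end of the path, by 0.7 kcal/mol, which counts as about the same. The remaining level differs from the geometry's own in both functional and basis set. A single point there comes out with a barrier of 96.7 kcal/mol in electronic energy above the minimum at the reactant end of the path at M06-2X/def2-TZVP//B3LYP-D3(BJ)/def2-SVP in the gas phase. For the ends of the path, the same single point has a reaction energy in electronic energy between the minima at the two ends of the path at M06-2X/def2-TZVP//B3LYP-D3(BJ)/def2-SVP in the gas phase that comes to 33.0 kcal/mol. In electronic energy in the gas phase, the change from B3LYP-D3(BJ)/def2-SVP to M06-2X/def2-TZVP//B3LYP-D3(BJ)/def2-SVP raises the barrier, counted from the minimum at the reactant end of the path, by 4.3 kcal/mol.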